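Two bonds have to be made in the reaction `O=C1CC[N+:6](=[CH2:4])[N-:3]1.CS(=O)(=O)[C:9](C)=[CH2:1]>>CS(=O)(=O)[C@:9]1(C)[N:3]2C(=O)CC[N:6]2[CH2:4][CH2:1]1`: C4-C1 and N3-C9. In the same step, C4-N6 drops to a single bond, and C1-C9 drops to a single bond. As drawn, from left to right, this step is a 1,3-dipolar cycloaddition of an azomethine imine to an alkene. The azomethine imine `[CH2:4]=[N+:6]1CCC(=O)[N-:3]1` is a five-membered ring that holds two adjacent nitrogen atoms, two methylene groups and a carbonyl carbon. N3 bears the formal negative charge and is bonded to the carbonyl carbon. N6 bears the formal positive charge and carries C4, a methylene end outside the ring, through the double bond C4-N6. The alkene `[CH2:1]=[C:9](C)S(C)(=O)=O` has C1 as its methylene end, and C9 bears a methyl group and the methylsulfonyl group. C4 has to join C1, and N3 has to join C9.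

The product `C[C@:9]1(S(C)(=O)=O)[CH2:1][CH2:4][N:6]2CCC(=O)[N:3]21` has two five-membered rings that share the nitrogen-nitrogen bond. In it, C4 is a ring methylene bonded to N6 and C1, and C1 is a ring methylene bonded to C4 and C9. C9 still carries the methyl group and the methylsulfonyl group, and it now has N3 as a neighbour. The formal charges on N3 and N6 are gone. The path taken here passes through the exo transition state. What stands open is where on the path the transition state lies, how high it stands, and whether it comes early or late.

What follows is electronic energy at B3LYP-D3(BJ)/def2-SVP in the gas phase wherever nothing else is named, with each barrier counted from the complex of the two partners. By bond order is meant the Wiberg bond order in the IAO basis, by charge the IAO charge. The atoms to watch are C4 and C1 at one new bond, N3 and C9 at the other. Once 24% of the stretch of the path in which the bonds change lies behind, the electronic energy at B3LYP-D3(BJ)/def2-SVP in the gas phase has come to 8.9 kcal/mol above the complex of the two partners; C4-C1 measures 2.36 Å (bond order 0.20), N3-C9 measures 2.49 Å (0.12). Where does the transition state lie? The transition state comes at 39% of the stretch of the path in which the bonds change. What do C4-C1 and N3-C9 measure there? Once 39% of the stretch of the path in which the bonds change lies behind, the electronic energy at B3LYP-D3(BJ)/def2-SVP in the gas phase has come to 11.1 kcal/mol above the complex of the two partners; C4-C1 measures 2.10 Å (bond order 0.43), N3-C9 measures 2.35 Å (0.24). How high is the climb at the two levels of theory? The climb comes out as a barrier of 11.1 kcal/mol above the complex of the two partners, in electronic energy at B3LYP-D3(BJ)/def2-SVP in the gas phase. Beside it stands a barrier of 14.3 kcal/mol above the complex of the two partners, in electronic energy at ωB97M-V/def2-TZVP//B3LYP-D3(BJ)/def2-SVP in the gas phase. Is this transition state early or late? Early or late is judged here by the bond orders: on average the two forming bonds have come 33% of their way at the transition state (early under 40%, late over 60%), which makes it early; the place on the way, in per cent of the stretch, is a second measure. The path runs in one stage. Then C4-C1 and N3-C9 are the bonds to read once more. Once 98% of the stretch of the path in which the bonds change lies behind, the electronic energy at B3LYP-D3(BJ)/def2-SVP in the gas phase has come to 22.9 kcal/mol below the complex of the two partners; C4-C1 measures 1.54 Å (bond order 0.98), N3-C9 measures 1.57 Å (0.91). The path goes on beyond the point at 98% of that stretch: the energy there is still 9.6 kcal/mol above the minimum at the product end of the path. The calculation gives a -32.5 kcal/mol reaction energy between the minima at the two ends of the path, in electronic energy at B3LYP-D3(BJ)/def2-SVP in the gas phase.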